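Nitrile oxide plus terminal alkyne, drawn here for the cyclopropyl case: `Fc1ccccc1[C:8]#[N+:7][O-:4].C1CC1[C:1]#[CH:6]>>Fc1ccccc1-[c:8]1[n:7][o:4][c:1](C2CC2)[cH:6]1`. The dipole is `[O-:4][N+:7]#[C:8]c1ccccc1F`, with an ortho-fluorophenyl ring on C8 and the chain C8, N7, O4. The alkyne is `[CH:6]#[C:1]C1CC1`: C6 carries a hydrogen and C1 carries the cyclopropyl ring. The other member swaps that ring for a trifluoromethyl group, giving `[CH:6]#[C:1]C(F)(F)F`, and nothing else changes. Two bonds form, C8-C6 and O4-C1, and a ring of five atoms closes. So the change sits directly on C1, an atom that gains a bond.

The forecaster reasoned that the trifluoromethyl group would pull electrons out of the triple bond and lower its empty pi orbital. That should tighten the interaction with the filled orbital of the dipole. The cyclopropyl group was thought to be a weak donor. Its conjugation with the triple bond should be partly lost as C1 bends, at an added distortion cost. The forecaster reasoned that nitrile oxides would not be extremely selective between the two alkynes. The forecaster concluded that the trifluoromethyl member would have the lower barrier, and it guessed a definite gap between the two.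

Unless something else is named, an energy here is an electronic energy at ωB97M-V/def2-TZVP on geometries from B3LYP-D3(BJ)/def2-SVP in the gas phase and a barrier is counted from the separated molecules. The blind forecast that the trifluoromethyl member would have the lower barrier holds: the barrier in electronic energy above the separated molecules at ωB97M-V/def2-TZVP//B3LYP-D3(BJ)/def2-SVP in the gas phase for the trifluoromethyl member, 12.7 kcal/mol, is lower than that for the cyclopropyl member, 14.8 kcal/mol. On the size of the gap, the blind forecast of 2.0 kcal/mol for the gap by which the trifluoromethyl member would lie below the other, both barriers taken in electronic energy above the separated molecules at ωB97M-V/def2-TZVP//B3LYP-D3(BJ)/def2-SVP in the gas phase, came out 0.1 kcal/mol too small, which counts as a hit.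

Straight from the calculation, the barrier in electronic energy above the separated molecules at ωB97M-V/def2-TZVP//B3LYP-D3(BJ)/def2-SVP in the gas phase of the cyclopropyl member lies 2.1 kcal/mol above that of the trifluoromethyl member. Beside that pair stands a second one: the barrier in electronic energy above the separated molecules at B3LYP-D3(BJ)/def2-SVP in the gas phase for the trifluoromethyl member, 8.3 kcal/mol, is lower than that for the cyclopropyl member, 10.8 kcal/mol. Both paths end in an isoxazole, `Fc1ccccc1-c1cc(C(F)(F)F)on1` and `Fc1ccccc1-c1cc(C2CC2)on1`, and for these ends the reaction energy in electronic energy between the separate, relaxed molecules of the two sides at ωB97M-V/def2-TZVP//B3LYP-D3(BJ)/def2-SVP in the gas phase for the trifluoromethyl member, -87.3 kcal/mol, is lower than that for the cyclopropyl member, -86.2 kcal/mol.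

Now inside the two transition states. By bond order is meant the Wiberg bond order in the IAO basis, by charge the IAO charge, at B3LYP-D3(BJ)/def2-SVP. For the place on the path, the transition state is early in both members. The bond to ask about is O4-C1, closing at the carbon that bears the group, and then its partner C8-C6. The two members are about the same in the share of its change in bond order that C8-C6 has made, the share of its change in bond order that O4-C1 has made and the charge on C8, all at the transition state.

What differs sits in the charges. Start at C1, the carbon carrying the group: the charge on C1 at the transition state of the trifluoromethyl member, -0.07 e, is more negative than that at the transition state of the cyclopropyl member, 0.01 e. At O4, its new partner, the charge on O4 at the transition state of the cyclopropyl member, -0.31 e, is more negative than that at the transition state of the trifluoromethyl member, -0.27 e. That leaves C6, the terminal carbon of the alkyne: the charge on C6 at the transition state of the trifluoromethyl member, -0.18 e, is more positive than that at the transition state of the cyclopropyl member, -0.26 e.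

Does the charge on C6 go along with the barrier here?

In this pair the lower barrier in electronic energy above the separated molecules at ωB97M-V/def2-TZVP//B3LYP-D3(BJ)/def2-SVP in the gas phase goes with the less negative charge on C6 at the transition state.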